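Five reacting atoms form the ring at the saddle point of this step: `CC[N:5]=[N+:9]=[N-:3].Brc1ccc([C:1]#[CH:2])cc1>>CC[n:5]1[n:9][n:3][c:1](-c2ccc(Br)cc2)[cH:2]1`. Go round that ring on the drawing: N5, which carries the ethyl group, then N9 and N3 of the azide chain, then C1, which carries the bromophenyl ring, and C2, the carbon that carries the hydrogen. As drawn, from left to right, this step is a 1,3-dipolar cycloaddition of an azide to an alkyne.

Two bonds form, N5-C2 and N3-C1. So the nitrogen with the ethyl group ends up on the carbon with the hydrogen, and the end nitrogen N3 ends up on the carbon with the bromophenyl ring. In the starting alkyne, C2-C1 is drawn as a triple bond. In the starting azide, N5-N9 and N9-N3 are both drawn as double bonds, with a positive charge on N9 and a negative charge on N3. The ethyl group and the bromophenyl ring come through the drawing unchanged.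

Anybody planning this reaction has plain questions. How high is the barrier between the two molecules and the product? How much energy comes out by the time the product stands? And how far apart do the answers lie when the same structures are read at other levels?

The structures come from one optimisation: the saddle point and the minima on both sides were optimised at B3LYP-D3(BJ)/def2-SVP. Each other level below is a single point on those structures. Unless the sentence names something else, read every energy as electronic energy at B3LYP-D3(BJ)/def2-SVP in the gas phase and every barrier as measured from the separated molecules.

The starting figure for the climb is a 14.4 kcal/mol barrier above the separated molecules, in electronic energy at B3LYP-D3(BJ)/def2-SVP in the gas phase. Going on to the product, the step comes with a reaction energy that comes to -76.3 kcal/mol between the separate, relaxed molecules of the two sides, in electronic energy at B3LYP-D3(BJ)/def2-SVP in the gas phase.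

Now the other levels, taken one at a time, each set against the level of the optimisation. The opening single point brings in another functional and another basis set, and it yields a 17.9 kcal/mol barrier above the separated molecules, in electronic energy at M06-2X/6-31G(d)//B3LYP-D3(BJ)/def2-SVP in the gas phase. The same single point carries a reaction energy that comes to -81.3 kcal/mol between the separate, relaxed molecules of the two sides, in electronic energy at M06-2X/6-31G(d)//B3LYP-D3(BJ)/def2-SVP in the gas phase. In electronic energy in the gas phase, the change from B3LYP-D3(BJ)/def2-SVP to M06-2X/6-31G(d)//B3LYP-D3(BJ)/def2-SVP raises the barrier, counted from the separated molecules, by 3.5 kcal/mol.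

A second single point uses the basis set of the optimisation with another functional, and it yields an 18.0 kcal/mol barrier above the separated molecules, in electronic energy at ωB97X-D/def2-SVP//B3LYP-D3(BJ)/def2-SVP in the gas phase. Alongside that barrier stands a reaction energy that comes to -83.5 kcal/mol between the separate, relaxed molecules of the two sides, in electronic energy at ωB97X-D/def2-SVP//B3LYP-D3(BJ)/def2-SVP in the gas phase. In electronic energy in the gas phase, the change from B3LYP-D3(BJ)/def2-SVP to ωB97X-D/def2-SVP//B3LYP-D3(BJ)/def2-SVP raises the barrier, counted from the separated molecules, by 3.6 kcal/mol.

The third single point again has its own functional and its own basis set, and it arrives at a 19.8 kcal/mol barrier above the separated molecules, in electronic energy at ωB97M-V/def2-TZVP//B3LYP-D3(BJ)/def2-SVP in the gas phase. Beside that barrier stands a reaction energy that comes to -76.3 kcal/mol between the separate, relaxed molecules of the two sides, in electronic energy at ωB97M-V/def2-TZVP//B3LYP-D3(BJ)/def2-SVP in the gas phase. In electronic energy in the gas phase, the change from B3LYP-D3(BJ)/def2-SVP to ωB97M-V/def2-TZVP//B3LYP-D3(BJ)/def2-SVP raises the barrier, counted from the separated molecules, by 5.4 kcal/mol.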